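Look at the reaction as drawn: `[c:5]1([O-:8])c(cc(/C=C/C(=O)c2cccc(c2)N(C)C)c(c1)OC)Br.[CH3:4][Br:6]>>[c:5]1(c(Br)cc(c(OC)c1)/C=C/C(=O)c1cc(ccc1)N(C)C)[O:8][CH3:4].[Br-:6]`. On the left, O8 is drawn as an anionic oxygen on ring carbon C5. One ring neighbour of C5 bears a bromine atom and the other a hydrogen, and opposite C5 in the ring stands the chain with the ketone group. In the other partner, C4 is a methyl carbon with Br6 as its one further substituent.

As drawn, the step is a displacement of halide from an alkyl halide by an aryloxide. Which bonds have to change? One bond forms, O8-C4, and one breaks, C4-Br6. You now have some open questions. How long are these two bonds at the saddle point, and how do the three atoms line up there? Which partner gives electrons? How high is the climb?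

Take the lengths. The bromomethane has C4-Br6 measuring 1.96 Å at the reactant end. The saddle point shows lengths of 1.99 Å for O8-C4 and 2.38 Å for C4-Br6 in the transition structure, and the three atoms line up with O8-C4-Br6 at 179° at the saddle point. In the product you find O8-C4 measuring 1.43 Å at the path's end.

Now a word on the bonding measures: GFN2-xTB gave both the charges and the Wiberg bond orders. How far has each bond changed at the transition state? You see a bond order of 0.33 for O8-C4 in the transition state and a bond order of 0.58 for C4-Br6. And the bond from the ring to O8? There you have a bond order of 1.40 for C5-O8.

Which partner gives electrons? Here the substrate has given up charge at the saddle point, and the bromomethane has taken up charge at the saddle point.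

So how high is the climb? For the energies, barriers start from the separated molecules, in gas-phase free energy (low modes treated after Grimme, at 298 K and 1 atm), unless said otherwise. Behind coordinates and energies stands OrbMol v2, a neural network potential. This step has a barrier of 19.8 kcal/mol. And the products? The step comes out with a reaction energy of 5.3 kcal/mol between the separated, relaxed molecules of the two sides. The path was followed from one initial conformer. The potential approximates ωB97M-V with def2-TZVPD. The uphill reaction energy belongs to the gas phase, where nothing solvates the small halide ion; in a polar solvent such an alkylation as a rule runs downhill.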